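Let us look at what sits on the reacting atoms in `C[N:9]=[N+:2]=[N-:6].COC(OC)[C:3]#[C:4]C>>COC(OC)[c:3]1[n:9](C)[n:2][n:6][c:4]1C`. N9 carries a methyl group and is bonded to N2, and N2 is bonded to N6, the bare end of the azide chain. C3 carries the dimethoxymethyl group, C4 carries a methyl group, and a triple bond joins the two carbons. Two bonds must form, N9-C3 and N6-C4, and at the transition state the reacting atoms make a ring of five atoms.

The step drawn here, read from left to right, is a 1,3-dipolar cycloaddition of an azide to an alkyne.

From these structures alone, how high would we expect the climb to be? The forecaster reasoned that neither partner carried a strongly activating group. It judged the alkyne to be essentially unactivated, with an acetal carbon that was weakly withdrawing and unconjugated. The forecaster thought the azide was an ordinary, unactivated partner. It reasoned that such a pair would react sluggishly. The forecaster expected a barrier above that of a terminal or electron-poor alkyne. It reasoned that the transition state would repay the lost bonding of both partners only in part. The forecaster pictured one carbon-carbon pi bond and the nitrogen-nitrogen pi bonding being traded for two new carbon-nitrogen sigma bonds in a triazole ring. It expected that trade to be strongly exothermic.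

Now we need a convention for the board: energies are given in electronic energy at ωB97M-V/def2-TZVP//B3LYP-D3(BJ)/def2-SVP in the gas phase and a barrier is counted from the separated molecules, unless something else is named. The climb to the saddle point comes out as a barrier of 16.4 kcal/mol in electronic energy above the separated molecules at ωB97M-V/def2-TZVP//B3LYP-D3(BJ)/def2-SVP in the gas phase. On the height of that climb, the blind forecast of 27.0 kcal/mol for the barrier in electronic energy above the separated molecules at ωB97M-V/def2-TZVP//B3LYP-D3(BJ)/def2-SVP in the gas phase came out 10.6 kcal/mol too high.

Let us walk through the kinds of energy, starting from this bare electronic value. With the zero point included, we write a barrier of 17.4 kcal/mol in electronic energy with zero-point energy above the separated molecules at ωB97M-V/def2-TZVP//B3LYP-D3(BJ)/def2-SVP in the gas phase. Enthalpy puts on the board a barrier of 16.8 kcal/mol in enthalpy above the separated molecules at ωB97M-V/def2-TZVP//B3LYP-D3(BJ)/def2-SVP in the gas phase. For comparison at the geometry's own level, going from electronic energy to enthalpy at B3LYP-D3(BJ)/def2-SVP in the gas phase moves the barrier, counted from the separated molecules, by 0.4 kcal/mol: the two values count as about the same.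

The free energy of activation is the difference in Gibbs free energy between the saddle point and the starting molecules, at a chosen temperature and standard state. Here we write a barrier of 30.7 kcal/mol in free energy (harmonic, 1 atm) above the separated molecules at ωB97M-V/def2-TZVP//B3LYP-D3(BJ)/def2-SVP in the gas phase. At the geometry's own level, going from electronic energy to free energy (harmonic, 1 atm) at B3LYP-D3(BJ)/def2-SVP in the gas phase raises the barrier, counted from the separated molecules, by 14.3 kcal/mol. The treatment of the low modes comes next, with a barrier of 30.8 kcal/mol in free energy (low modes after Grimme, 1 atm) above the separated molecules at ωB97M-V/def2-TZVP//B3LYP-D3(BJ)/def2-SVP in the gas phase. Switching the standard state brings us to a barrier of 28.8 kcal/mol in free energy (harmonic, 1 M) above the separated molecules at ωB97M-V/def2-TZVP//B3LYP-D3(BJ)/def2-SVP in the gas phase. Both changes at once leave us with a barrier of 28.9 kcal/mol in free energy (low modes after Grimme, 1 M) above the separated molecules at ωB97M-V/def2-TZVP//B3LYP-D3(BJ)/def2-SVP in the gas phase.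

Now we hold the structures still and change the level. Keeping the structures of the saddle point and of the minima on both sides as B3LYP-D3(BJ)/def2-SVP gave them, the barrier in electronic energy above the separated molecules in the gas phase is 10.0 kcal/mol at B3LYP-D3(BJ)/def2-SVP, 9.6 kcal/mol at B3LYP-D3(BJ)/6-31G(d), 14.1 kcal/mol at ωB97X-D/def2-SVP, 19.2 kcal/mol at ωB97X-D/def2-TZVP and 16.4 kcal/mol at ωB97M-V/def2-TZVP. Taking the changes one at a time, going from B3LYP-D3(BJ)/def2-SVP to B3LYP-D3(BJ)/6-31G(d)//B3LYP-D3(BJ)/def2-SVP, in electronic energy in the gas phase, moves the barrier, counted from the separated molecules, by 0.4 kcal/mol: the two values count as about the same. Our second comparison is this: going from B3LYP-D3(BJ)/def2-SVP to ωB97X-D/def2-SVP//B3LYP-D3(BJ)/def2-SVP, in electronic energy in the gas phase, raises the barrier, counted from the separated molecules, by 4.1 kcal/mol. The third runs the same way: going from B3LYP-D3(BJ)/def2-SVP to ωB97X-D/def2-TZVP//B3LYP-D3(BJ)/def2-SVP, in electronic energy in the gas phase, raises the barrier, counted from the separated molecules, by 9.2 kcal/mol.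

Where does the step lead? The path ends with a reaction energy of -69.7 kcal/mol in electronic energy between the minima at the two ends of the path at B3LYP-D3(BJ)/def2-SVP in the gas phase. The same ends have a reaction energy of -72.3 kcal/mol in electronic energy between the minima at the two ends of the path at ωB97M-V/def2-TZVP//B3LYP-D3(BJ)/def2-SVP in the gas phase. The separate molecules have a reaction energy of -78.6 kcal/mol in electronic energy between the separate, relaxed molecules of the two sides at ωB97M-V/def2-TZVP//B3LYP-D3(BJ)/def2-SVP in the gas phase. The blind forecast of -60.0 kcal/mol for the reaction energy in electronic energy between the separate, relaxed molecules of the two sides at ωB97M-V/def2-TZVP//B3LYP-D3(BJ)/def2-SVP in the gas phase came out 18.6 kcal/mol too high.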